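Start at the reactant end of the path, before any bond has started to change, with the azide `C/[N:7]=[C:8](\c1ccc(-c2ncco2)cc1)[N:9]=[N+:5]=[N-:4]`. The other end of the path is the tetrazole `C[n:7]1[c:8](-c2ccc(-c3ncco3)cc2)[n:9][n:5][n:4]1`. As drawn, from left to right, this step is an azide-tetrazole ring closure.

Read the reactant along its chain. A methyl group sits on N7, and N7 is joined to C8 by a double bond. C8 carries two other groups: the azide chain, attached through N9, and a benzene ring. Opposite C8, that benzene ring carries an oxazole ring, joined through the oxazole carbon that lies between its nitrogen and its oxygen. The azide chain runs from N9 through N5 to N4, with a double bond drawn on each side of N5. N5 has a formal plus charge and N4 a formal minus charge. N4 is the end of the chain and bears no substituent.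

Now the other end. The product holds a five-membered ring of one carbon and four nitrogens, and it is drawn with no formal charges. Its ring atoms run N7, C8, N9, N5, N4 and back to N7. The methyl group is still on N7, and the benzene ring with its oxazole is still on C8. Both of these rings are drawn alike at the two ends of the path.

So what has to change? The chain N7, C8, N9, N5, N4 is already connected in the reactant, and one new bond joins its two ends: N7-N4 forms and closes the ring. No bond breaks as drawn. The other changes are changes of bond order between atoms that stay joined. C8-N9, drawn single in the reactant, gains double-bond character. N7-C8, drawn double in the reactant, goes down in computed bond order. N5-N4 goes down in computed bond order as well.

At B3LYP-D3(BJ)/def2-SVP in the gas phase: electronic energies, counted from the minimum at the reactant end of the path; a bond's progress is the share made of its change in Wiberg bond order between the path's two ends. The barrier comes to 13.0 kcal/mol, the reaction energy to -18.2 kcal/mol. The saddle point in numbers: N7-N4 2.20 Å (bond order 0.32). The 382 steps of its class, computed alike, have a median of 36% for how far the forming bond has come at the saddle point, and eight of ten lie between 23% and 39%; here it is 23%: this step lies at the lower edge of that span, within a point of its end. Cut in two at their median reaction energy, +0.9 kcal/mol, these steps part so: the half with the lower reaction energies has its saddle points at a median of 25%, the other half at 38%: in this class the bonds have come less far at the saddle points of the steps with the lower reaction energies; this step is of the half with the lower reaction energies. Its class beside two others computed alike, in the order of their median reaction energies; each gives that median and the median of how far the bonds have come at the saddle points: a Diels-Alder reaction, 3,848 steps: -34.9 kcal/mol, 35%; a rearrangement of an isocyanide to a nitrile, 195 steps: -19.3 kcal/mol, 61%; this step's class, 382 steps: +0.9 kcal/mol, 36%. Eight of ten or more of the steps of this step's class keep within 13 points of its median; allow for as much on a next step of the class; less far the lower that next step's reaction energy. At the more reliable ωB97M-V/def2-TZVP the median reaction energy for this step's class would be about -5 kcal/mol in place of +0.9 kcal/mol, so over half of the steps counted for it are downhill, not uphill.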